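`Fc1c(F)c(F)c([C:2]([C:4]2=[C:1]([CH3:9])CCC2)=[O:7])c(F)c1F`

What happens to this hydrogen shift when the cyclopropyl group on C2 is replaced by a pentafluorophenyl group?

Let us begin with the drawings. The pentafluorophenyl member is `Fc1c(F)c(F)c([C:2]([C:4]2=[C:1]([CH3:9])CCC2)=[O:7])c(F)c1F>>Fc1c(F)c(F)c(/[C:2](=[C:4]2\CCC[C:1]2=[CH2:9])[OH:7])c(F)c1F`, and the cyclopropyl member is `C1C[C:1]([CH3:9])=[C:4]([C:2](C2CC2)=[O:7])C1>>C1C[C:1](=[CH2:9])/[C:4](=[C:2](/C2CC2)[OH:7])C1`. Each reactant holds a five-membered carbon ring. On that ring, C1 bears the methyl carbon C9 and C4 bears the carbonyl carbon C2. As drawn, the H9-C9 bond breaks and the H9-O7 bond forms. Along the chain, C9-C1 rises to a double bond, C1-C4 drops to a single bond, C4-C2 rises to a double bond and C2-O7 drops to a single bond. One thing differs between the two reactions: the group on C2. That carbon neither takes nor gives up the hydrogen, and it is the direct neighbour of O7, the atom that receives H9.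

From the structures, the forecaster reasoned that the cyclopropyl group would donate into the carbonyl through its bent ring bonds. It expected that donation to stabilise the ketone and to be largely lost on the way to the transition state. The forecaster argued that a stabilised reactant would face a taller climb. The pentafluorophenyl group was expected to act as a strong acceptor, to give the ketone little stabilisation and to take up charge at the transition state. The forecaster concluded that the pentafluorophenyl member would have the lower barrier, and it guessed a size for the gap.

What follows is electronic energy at ωB97M-V/def2-TZVP on geometries from B3LYP-D3(BJ)/def2-SVP in the gas phase, with each barrier counted from the reactant at its lowest located minimum, wherever nothing else is named. The blind forecast that the pentafluorophenyl member would have the lower barrier holds: the barrier in electronic energy above the reactant at its lowest located minimum at ωB97M-V/def2-TZVP//B3LYP-D3(BJ)/def2-SVP in the gas phase for the cyclopropyl member, 32.5 kcal/mol, is higher than that for the pentafluorophenyl member, 31.1 kcal/mol. On the size of the gap, the blind forecast of 2.0 kcal/mol for the gap by which the pentafluorophenyl member would lie below the other, both barriers taken in electronic energy above the reactant at its lowest located minimum at ωB97M-V/def2-TZVP//B3LYP-D3(BJ)/def2-SVP in the gas phase, came out 0.6 kcal/mol too large, which counts as a hit. Read from one member to the other, the barrier in electronic energy above the reactant at its lowest located minimum at ωB97M-V/def2-TZVP//B3LYP-D3(BJ)/def2-SVP in the gas phase of the pentafluorophenyl member lies 1.4 kcal/mol below that of the cyclopropyl member.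

Next, look at the transition state of each member. By bond order is meant the Wiberg bond order in the IAO basis, at B3LYP-D3(BJ)/def2-SVP. The group stands next to O7. The bonds to ask about are H9-O7, where the hydrogen arrives, and then H9-C9, where it leaves. Side by side, the two members are about the same in the mean share of their change in bond order that the two forming and breaking bonds have made, the share of its change in bond order that H9-O7 has made, the share of its change in bond order that H9-C9 has made and the synchronicity, all at the transition state. Within each member, H9-C9 and H9-O7 are about equally far along at the transition state of the pentafluorophenyl member, and H9-C9 and H9-O7 are about equally far along at the transition state of the cyclopropyl member. As for the place on the path, the transition state is central in both members.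

The step ends at `C=C1CCC/C1=C(/O)c1c(F)c(F)c(F)c(F)c1F` for the pentafluorophenyl member and at `C=C1CCC/C1=C(/O)C1CC1` for the cyclopropyl member. Comparing those two ends with their reactants, the reaction energy in electronic energy between the reactant and the product, each at its lowest located minimum at ωB97M-V/def2-TZVP//B3LYP-D3(BJ)/def2-SVP in the gas phase for the pentafluorophenyl member, 11.4 kcal/mol, is lower than that for the cyclopropyl member, 14.7 kcal/mol. The same structures also carry barriers of their own, and the barrier in electronic energy above the reactant at its lowest located minimum at B3LYP-D3(BJ)/def2-SVP in the gas phase for the pentafluorophenyl member, 28.1 kcal/mol, is lower than that for the cyclopropyl member, 29.6 kcal/mol.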